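Bonds to make, reading `COC(=O)[CH:5]=[N+:7]=[N-:9].C1[CH:4]=[CH:2]1>>COC(=O)[C@@H:5]1[N:7]=[N:9][C@H:2]2C[C@@H:4]12`: C5-C4 and N9-C2. On the same drawing, C5-N7 drops to a single bond and C4-C2 drops to a single bond. As drawn, from left to right, this step is a 1,3-dipolar cycloaddition of a diazo compound to an alkene.

The left side has two molecules. The diazo partner is methyl diazoacetate: C5 carries one hydrogen and the methyl ester group, and it is double-bonded to N7. N7 bears a formal positive charge and is double-bonded to the terminal N9, which bears a formal negative charge. The alkene partner is cyclopropene, a three-membered ring in which C4 and C2 each carry one hydrogen and the third ring atom is a methylene carbon.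

The right side is one neutral bicyclic molecule. Its five-membered ring runs C5, N7, N9, C2, C4, with a double bond between N7 and N9 and formal charges on neither. C2 and C4 are the fusion atoms: they also belong to a three-membered ring closed by the methylene carbon. C5, C2 and C4 each hold one hydrogen and are drawn as stereocentres.

The comparison is of electronic energies in the gas phase; each reaction energy is taken between the separate, relaxed molecules of the two sides; one set of geometries, optimised at B3LYP-D3(BJ)/def2-SVP, serves both levels. From B3LYP/def2-SVP to B3LYP-D3(BJ)/def2-SVP this step's reaction energy goes from -47.0 kcal/mol to -52.6 kcal/mol; that is a shift of -5.6 kcal/mol. Over 719 counted steps of this class, the median shift is -7.8 kcal/mol, with eight of ten between -9.7 kcal/mol and -6.3 kcal/mol; this step, one of those counted, lies over that span. Given a further step of the class, the estimate of the reaction energy at B3LYP-D3(BJ)/def2-SVP is the value at B3LYP/def2-SVP less 7.8 kcal/mol, with a margin of 1.9 kcal/mol, as far as that span reaches from the median; it is the shift's spread that the margin measures: how near either level comes to the true value is another matter. Worked on this step, -47.0 kcal/mol less 7.8 kcal/mol makes -54.8 kcal/mol, where B3LYP-D3(BJ)/def2-SVP gives -52.6 kcal/mol, 2.2 kcal/mol away, outside the margin.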